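What sits on the reacting atoms can be read from the drawing of the step: `[H]/N=[CH:5]/[O:6][NH:3]C>>[H]/N=[CH:5]/[N@@H+:3](C)[O-:6]`. The bonds that change in this step: a carbon-nitrogen bond forms and a carbon-oxygen bond breaks; the members of its class, steps that start from one molecule, drawn from two public data sets and recomputed here, share this pattern. Membership goes by the changing bonds and by which of them share an atom, not by what else the molecule bears; the largest member has 10 non-hydrogen atoms.

What does each reacting atom carry in the reactant? The molecule is an open chain of five non-hydrogen atoms with no formal charge. C5 bears one hydrogen, a double bond to a terminal nitrogen that has a hydrogen of its own, and a single bond to O6. O6 has two neighbours, C5 and N3, and no hydrogen. N3 bears one hydrogen and a methyl group beside O6.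

Which bonds change? There are two, and both lie at C5. C5-O6 breaks, and N3-C5 forms. The other ends of these two bonds, O6 and N3, are bonded to each other in the reactant.

What is new in the product? N3-C5 is the new bond. N3 now bears four substituents, namely C5, O6, the methyl group and its hydrogen, and it carries a formal positive charge. O6 is bonded to N3 alone and carries a formal negative charge. C5 bears N3 in the place of O6.

In this class one molecule passes through the saddle point; level, geometries and harmonic frequencies: B3LYP-D3(BJ)/def2-SVP, gas phase; both barriers count from the minimum at the reactant end of the path. No vibration is ever at rest; what all of them keep at absolute zero is the zero-point energy, and its change enters the barrier. With zero-point energy the barrier of this step reads 42.7 kcal/mol, in electronic energy 43.8 kcal/mol: they differ by the correction, -1.1 kcal/mol. Over 111 counted steps of the class: a median correction of -1.9 kcal/mol, -2.2 kcal/mol to -1.4 kcal/mol for four in five; this step's correction lies over that range. With 1.9 kcal/mol taken off, the electronic barrier met the barrier with zero-point energy within 0.5 kcal/mol in at least four of five counted steps; the same serves for a further step of the class. Tried on this step: 43.8 kcal/mol with 1.9 kcal/mol taken off comes to 41.9 kcal/mol; the calculation gives 42.7 kcal/mol: 0.8 kcal/mol off, outside the margin.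

How often such an estimate holds was counted on some computed cases of the class; for further cases it may hold less often.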